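Which bonds change in this step, and what sits at the atoms that carry them?

Start with the groups on the drawing, `FC(F)(F)/[C:1]([CH:4]=[CH2:7])=[CH:3]\COC/[CH:8]=[CH:5]/C(F)(F)F>>FC(F)(F)[C:1]1=[CH:4][CH2:7][C@H:5](C(F)(F)F)[C@H:8]2COC[C@@H:3]12`: one trifluoromethyl group sits on C1 and another on C5.

The step drawn here, read from left to right, is an intramolecular Diels-Alder reaction.

The reactant is a single open-chain molecule with three carbon-carbon double bonds. C7 is a methylene end, double-bonded to C4, and C4 is joined by a single bond to C1, which is double-bonded to C3. These four carbons, C7, C4, C1 and C3, make up the diene. C3 carries one hydrogen and a methylene group, and that methylene group is joined through an oxygen atom and another methylene group to C8. C8 is double-bonded to C5, and this pair is the dienophile, with one hydrogen on each of its two carbons.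

The product is also a single molecule, and it holds two rings: a six-membered ring of carbon atoms and a five-membered ring with the oxygen in it. Two bonds are new on the product side, C7-C5 and C3-C8. The two rings share C3-C8. The carbon ring runs C1, C4, C7, C5, C8, C3, and the other ring runs from C3 through the methylene group, the oxygen and the second methylene group to C8. C7-C4, C1-C3 and C5-C8 each drop to a single bond, and C4-C1 rises to a double bond. That new double bond has the trifluoromethyl group on C1 and a hydrogen on C4. C7 is now a ring methylene group between C4 and C5, and C5 bears its trifluoromethyl group and one hydrogen.

The geometries come from B3LYP-D3(BJ)/def2-SVP and stay the same at both levels; a reaction energy is the difference between the reactant and the product, each at its lowest located minimum; all energies are electronic energies in the gas phase.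

This step's reaction energy is -45.8 kcal/mol at M06-2X/def2-TZVP and -48.1 kcal/mol at ωB97M-V/def2-TZVP, a shift of -2.3 kcal/mol.

For this class (360 counted steps), the shift has a median of -3.2 kcal/mol, eight of ten from -4.0 kcal/mol to -2.5 kcal/mol; among those counted, this step lies over that span.

With a further step of this class in hand, take 3.2 kcal/mol off its reaction energy at M06-2X/def2-TZVP to estimate the one at ωB97M-V/def2-TZVP, with a margin of 0.8 kcal/mol, that span's farthest reach from its median; the margin tells how well the one level can stand in for the other in this class, not how accurate either is.

Applied to this step, the rule turns -45.8 kcal/mol into -49.0 kcal/mol (less 3.2 kcal/mol), against -48.1 kcal/mol at ωB97M-V/def2-TZVP, 0.9 kcal/mol away, outside the margin.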